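Let us look at what is on the board before anything moves. The first molecule is `C/[N+:1]([CH2-:2])=[CH:4]/[C:3](C)=O`. N1 carries a methyl group and, as drawn, the formal positive charge. It has two further carbon neighbours. One is C2, a methylene end with the formal negative charge. The other is C4, joined to N1 by a double bond, and C4 bears one hydrogen and the acetyl group, whose carbonyl carbon is C3. The second molecule is `COB(OC)[C:5]#[CH:8]`, a terminal alkyne: C5 bears boron with its two methoxy groups, C8 bears only hydrogen, and a triple bond joins them.

So we have two carbon ends on one molecule and two alkyne carbons on the other, and the pairing can go two ways. Each way closes a five-membered ring that holds the nitrogen. The first pairing, the substituted carbon at unsubstituted carbon path, is this one: `C/[N+:1]([CH2-:2])=[CH:4]/[C:3](C)=O.COB(OC)[C:5]#[CH:8]>>COB(OC)[C:5]1=[CH:8][C@@H:4]([C:3](C)=O)[N:1](C)[CH2:2]1`. On it C4-C8 forms and C2-C5 forms. The second pairing, the substituted carbon at substituted carbon path, ends in `COB(OC)[C:5]1=[CH:8][CH2:2][N:1](C)[C@@H:4]1[C:3](C)=O`. On it C4-C5 forms and C2-C8 forms. In that ring the carbon with the acetyl group and the carbon with boron are neighbours.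

What would one say from these structures alone? The forecaster reasoned that the acetyl group would pull density away from C4 and leave the nucleophilic character on C2. It reasoned that the empty orbital on boron would drain the triple bond. The forecaster thought that attack at C8 would leave the developing negative charge on C5 for boron to take up. The forecaster expected that C2 would pair with C8. The forecaster expected that the substituted carbon at substituted carbon path would have the lower barrier.

What follows is electronic energy at ωB97M-V/def2-TZVP on geometries from B3LYP-D3(BJ)/def2-SVP in the gas phase, with each barrier counted from the separated molecules, wherever nothing else is named. The blind forecast that the substituted carbon at substituted carbon path would have the lower barrier does not hold: the barrier in electronic energy above the separated molecules at ωB97M-V/def2-TZVP//B3LYP-D3(BJ)/def2-SVP in the gas phase on the substituted carbon at unsubstituted carbon path, 1.2 kcal/mol, and that on the substituted carbon at substituted carbon path, 0.4 kcal/mol, are about the same.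

Now we go to the saddle points, taking the first pairing to begin with. The optimised structure has lengths of 2.18 Å for C4-C8 and 2.44 Å for C2-C5 at the transition state of the substituted carbon at unsubstituted carbon path. For the other pairing the calculation has lengths of 2.78 Å for C4-C5 and 2.13 Å for C2-C8 at the transition state of the substituted carbon at substituted carbon path. Both transition states carry the shape word s-cis: the oxygen of the acetyl group lies on the same side of its bond to C4 as the double bond to N1.

Lengths are one measure of these bonds, and we also want bond order. By bond order is meant the Wiberg bond order in the IAO basis, at B3LYP-D3(BJ)/def2-SVP. The two forming bonds have made 29% of their change in bond order on average at the transition state of the substituted carbon at unsubstituted carbon path. Turning to the second pairing, the two forming bonds have made 24% of their change in bond order on average at the transition state of the substituted carbon at substituted carbon path.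

Now we set the two barriers next to each other. The barrier in electronic energy above the separated molecules at ωB97M-V/def2-TZVP//B3LYP-D3(BJ)/def2-SVP in the gas phase of the substituted carbon at substituted carbon path and that of the substituted carbon at unsubstituted carbon path lie 0.8 kcal/mol apart, which counts as about the same. The substituted carbon at substituted carbon path and the substituted carbon at unsubstituted carbon path lie too close to name a winner.

What, then, tells the two saddle points apart? We can ask how evenly each path makes its two new bonds. The synchronicity at the transition state of the substituted carbon at substituted carbon path, 0.56, is smaller than that at the transition state of the substituted carbon at unsubstituted carbon path, 0.83. Let us take the two new bonds of the second pairing one against the other: at the transition state of the substituted carbon at substituted carbon path, C4-C5 is less advanced than C2-C8. And where do the saddle points stand along their paths? The transition state is early in both paths.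

Next come the products, which hold the same ring atoms and the same groups, placed differently. The reaction energy in electronic energy between the separate, relaxed molecules of the two sides at ωB97M-V/def2-TZVP//B3LYP-D3(BJ)/def2-SVP in the gas phase on the substituted carbon at unsubstituted carbon path, -66.0 kcal/mol, and that on the substituted carbon at substituted carbon path, -65.9 kcal/mol, are about the same.

One last look at the same two saddle points: the barrier in electronic energy above the separated molecules at B3LYP-D3(BJ)/def2-SVP in the gas phase on the substituted carbon at substituted carbon path, -5.9 kcal/mol, is lower than that on the substituted carbon at unsubstituted carbon path, -2.6 kcal/mol.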